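We start with what sits where in `CC(=O)[C:6]#[N+:3][S-:4].CC(C)(C)[C:7]#[CH:5]>>CC(=O)[c:6]1[n:3][s:4][cH:5][c:7]1C(C)(C)C`: an acetyl group on C6, a tert-butyl group on C7 and a plain hydrogen on C5. The chain runs C6, N3, S4, with a formal plus on N3 and a formal minus on S4. The two bonds that form are C6-C7 and S4-C5. The product `CC(=O)c1nscc1C(C)(C)C` has a five-membered ring.

The step drawn here, read from left to right, is a 1,3-dipolar cycloaddition of a nitrile sulfide to an alkyne.

What should we make of this from the structures alone? The forecaster reasoned that the acetyl group would make the dipole a better acceptor toward the alkyne. It also reasoned that the acetyl and tert-butyl groups would have to pass each other on adjacent atoms, and that this should add to the climb. The forecaster judged the nitrile sulfide to be a highly reactive dipole with a weak nitrogen-sulfur linkage, so the climb should stay contained. For the whole step, the forecaster argued that a weak, high-energy dipole would give way to two new bonds and an aromatic ring. It expected the neighbouring groups to trim the release slightly, and it expected a strongly downhill step all the same.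

Now we want numbers on the board. For our convention, energies are given in electronic energy at ωB97M-V/def2-TZVP//B3LYP-D3(BJ)/def2-SVP in the gas phase, unless something else is named, and a barrier is counted from the separated molecules. The saddle point comes out with a barrier in electronic energy above the separated molecules at ωB97M-V/def2-TZVP//B3LYP-D3(BJ)/def2-SVP in the gas phase that comes to 12.8 kcal/mol. The blind forecast of 14.0 kcal/mol for the barrier in electronic energy above the separated molecules at ωB97M-V/def2-TZVP//B3LYP-D3(BJ)/def2-SVP in the gas phase lies 1.2 kcal/mol over the calculated value and counts as a hit.

Let us hold the structures still and swap the method: with the saddle point and the minima on both sides kept as optimised at B3LYP-D3(BJ)/def2-SVP, the barrier in electronic energy above the separated molecules in the gas phase comes to 7.7 kcal/mol at B3LYP-D3(BJ)/def2-SVP, 7.0 kcal/mol at B3LYP-D3(BJ)/6-31G(d), 12.0 kcal/mol at ωB97X-D/def2-SVP and 12.8 kcal/mol at ωB97M-V/def2-TZVP. We take each swap on its own. Going from B3LYP-D3(BJ)/def2-SVP to B3LYP-D3(BJ)/6-31G(d)//B3LYP-D3(BJ)/def2-SVP, in electronic energy in the gas phase, moves the barrier, counted from the separated molecules, by 0.7 kcal/mol, which counts as about the same. For the other swap, going from B3LYP-D3(BJ)/def2-SVP to ωB97X-D/def2-SVP//B3LYP-D3(BJ)/def2-SVP, in electronic energy in the gas phase, raises the barrier, counted from the separated molecules, by 4.3 kcal/mol.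

Where does the step lead? The path ends on a -83.3 kcal/mol reaction energy in electronic energy between the minima at the two ends of the path at ωB97M-V/def2-TZVP//B3LYP-D3(BJ)/def2-SVP in the gas phase. We also note a -75.1 kcal/mol reaction energy in electronic energy between the minima at the two ends of the path at B3LYP-D3(BJ)/def2-SVP in the gas phase. The two sides as drawn have a -89.4 kcal/mol reaction energy in electronic energy between the separate, relaxed molecules of the two sides at ωB97M-V/def2-TZVP//B3LYP-D3(BJ)/def2-SVP in the gas phase. On the energy of the whole step, the blind forecast of -72.0 kcal/mol for the reaction energy in electronic energy between the separate, relaxed molecules of the two sides at ωB97M-V/def2-TZVP//B3LYP-D3(BJ)/def2-SVP in the gas phase lies 17.4 kcal/mol over the calculated value.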